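Read from the drawing, `C=[CH:1][CH:5](N)[NH:3][NH:8]C>>C/[N:8]=[NH+:3]/[CH-:5]N.C=[CH2:1]` places an amino group and a vinyl group on C5, next to N3, and a methyl group on N8 beside H8. The class of this step gathers steps that start from one molecule, drawn from a public data set and recomputed at one level, in each of which, as here, a carbon-hydrogen bond forms, a carbon-carbon bond breaks, a hydrogen-nitrogen bond breaks and a nitrogen-nitrogen single bond becomes a double bond. Membership goes by the changing bonds and by which of them share an atom, not by what else the molecule bears; the largest member has 10 non-hydrogen atoms. The reactant is a single neutral open-chain molecule, a substituted hydrazine in which N3 and N8 are joined by a single bond. N3 carries one hydrogen and links the nitrogen pair to C5. C5 carries one hydrogen of its own, and C1 is the inner carbon of the vinyl group, with one hydrogen and a double bond to a methylene end. Along the chain, C5 and N3 stand between C1 and N8. Two bonds break in this step, C5-C1 and N8-H8, and one forms, C1-H8. The vinyl group departs from C5 as ethene, in which C1 now bears the former H8. The other product is new in its nitrogen pair, with N8 and N3 joined by a double bond. In it, N3 is drawn with a formal positive charge and C5 with a formal negative charge, and C5 now bears the amino group and one hydrogen. That product is neutral overall as drawn. The two barriers are taken from the minimum at the reactant end of the path; one level serves throughout, B3LYP-D3(BJ)/def2-SVP in the gas phase, for geometries and harmonic frequencies too; in this class one molecule passes through the saddle point. Zero-point energy is what a molecule's vibrations keep at absolute zero; a barrier takes in its change from starting point to saddle point. The electronic barrier of this step, 53.7 kcal/mol, becomes 48.8 kcal/mol with zero-point energy: the correction amounts to -4.9 kcal/mol. In the 51 steps counted for this class the median correction is -5.3 kcal/mol, four in five from -6.0 kcal/mol to -4.7 kcal/mol; this step's correction lies inside that range. For a further step of the class: its electronic barrier less 5.3 kcal/mol, margin 0.7 kcal/mol: enough in at least four of five counted steps. Here: 53.7 kcal/mol less 5.3 kcal/mol leaves 48.4 kcal/mol, against 48.8 kcal/mol computed: 0.4 kcal/mol apart, inside the margin. On the same geometries the more reliable ωB97M-V/def2-TZVP gives this step an electronic barrier of 62.7 kcal/mol.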